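`C[Si](C)(C)[C@:3]1(C)[C:6](C)=[CH:5][C:8]1=O`

Let us start with the bonds, and you will find that nothing new forms in this step: C8-C3 breaks, C8-C5 rises to a double bond, C6-C3 rises to a double bond, and C5-C6 drops to a single bond. Write the reaction out: `C[Si](C)(C)[C@:3]1(C)[C:6](C)=[CH:5][C:8]1=O>>C[Si](C)(C)/[C:3](C)=[C:6](/C)[CH:5]=[C:8]=O`. Now read the left side with me. C3 carries the trimethylsilyl group and a methyl group, and it belongs to a four-membered ring with C6, C5 and C8. C6 carries the second methyl group, C5 carries a hydrogen, and C8 carries the carbonyl oxygen. What do you find on the right? The ring is gone. You have an open chain in which C3 is doubly bonded to C6, and the chain ends in two consecutive double bonds running from C5 through C8 to the oxygen.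

The step drawn here, read from left to right, is an electrocyclic ring opening of a cyclobutenone to a vinylketene.

The saddle point and the minima on both sides were optimised at B3LYP-D3(BJ)/def2-SVP, and every other level you meet today is a single point on those geometries. That leaves you with open questions. How high is the barrier at each level? What is the reaction energy at each? And how large is each shift against the level of the geometries?

The level is B3LYP-D3(BJ)/def2-SVP in the gas phase and the energies are given in electronic energy, unless something else is named; a barrier is counted from the reactant at its lowest located minimum.

Where do you begin? With the level that produced the geometries. The step carries a barrier in electronic energy above the reactant at its lowest located minimum at B3LYP-D3(BJ)/def2-SVP in the gas phase that comes to 22.3 kcal/mol. Beside that barrier stands a 3.3 kcal/mol reaction energy in electronic energy between the separate, relaxed molecules of the two sides at B3LYP-D3(BJ)/def2-SVP in the gas phase.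

Which level comes next? Keep the functional and swap the basis set, using the same structures. The calculation now arrives at a barrier in electronic energy above the reactant at its lowest located minimum at B3LYP-D3(BJ)/6-31G(d)//B3LYP-D3(BJ)/def2-SVP in the gas phase that comes to 22.1 kcal/mol. For the two sides you have a 3.7 kcal/mol reaction energy in electronic energy between the separate, relaxed molecules of the two sides at B3LYP-D3(BJ)/6-31G(d)//B3LYP-D3(BJ)/def2-SVP in the gas phase. And the shift? Going from B3LYP-D3(BJ)/def2-SVP to B3LYP-D3(BJ)/6-31G(d)//B3LYP-D3(BJ)/def2-SVP, in electronic energy in the gas phase, moves the barrier, counted from the reactant at its lowest located minimum, by 0.1 kcal/mol, which counts as about the same.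

Now take the third level, where functional and basis set are both new, again on the same structures. What does ωB97X-D/6-311+G(d,p) give you? For the saddle point you get a barrier in electronic energy above the reactant at its lowest located minimum at ωB97X-D/6-311+G(d,p)//B3LYP-D3(BJ)/def2-SVP in the gas phase that comes to 27.1 kcal/mol. For the two sides you get a 7.2 kcal/mol reaction energy in electronic energy between the separate, relaxed molecules of the two sides at ωB97X-D/6-311+G(d,p)//B3LYP-D3(BJ)/def2-SVP in the gas phase. And the shift this time? Going from B3LYP-D3(BJ)/def2-SVP to ωB97X-D/6-311+G(d,p)//B3LYP-D3(BJ)/def2-SVP, in electronic energy in the gas phase, raises the barrier, counted from the reactant at its lowest located minimum, by 4.9 kcal/mol.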